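`c1n[cH:4][n:5][n:1][cH:7]1.COc1cccc(C[C:2]#[CH:6])c1`

Two bonds have to be made, C7-C2 and C4-C6, and two have to be broken, C7-N1 and N5-C4, in the reaction `c1n[cH:4][n:5][n:1][cH:7]1.COc1cccc(C[C:2]#[CH:6])c1>>COc1cccc(C[c:2]2[cH:7]cn[cH:4][cH:6]2)c1.[N:1]#[N:5]`. As drawn, from left to right, this step is a Diels-Alder reaction of a triazine or pyridazine with an alkyne in which dinitrogen leaves in the same kinetic step. From the saddle point the path followed at this level leads down to the aromatic ring and dinitrogen; at the bicyclic adduct's geometry, far below the saddle point, it crosses a nearly flat shelf, falling only a little, without stopping at a minimum: on this path cycloaddition and loss of dinitrogen are one step. One reactant, `c1[cH:7][n:1][n:5][cH:4]n1`, is a triazine: a six-membered ring of three carbons and three nitrogens, in which each carbon bears one hydrogen and no other substituent. N1 and N5 are neighbours in this ring. C7 is bonded to N1 and to the unlabelled ring carbon, and C4 is bonded to N5 and to the unlabelled ring nitrogen, which links C4 to that same carbon. C7 and C4 stand opposite each other across the ring. The other reactant, `[CH:6]#[C:2]Cc1cccc(OC)c1`, is a terminal alkyne. Its end carbon C6 bears one hydrogen, and C2 bears a methylene group, which joins it to a benzene ring with a methoxy group meta to that link. The new ring of `COc1cccc(C[c:2]2[cH:7]cn[cH:4][cH:6]2)c1` is a pyridine, and the alkyne's triple bond, C2-C6, is one of its aromatic ring bonds. In this ring, C2 bears the methylene group and stands opposite the ring nitrogen, while C4, C6 and C7 each bear one hydrogen. N1 and N5 depart as `N#N`. Counted from the separated molecules: electronic energies, gas phase, geometries from B3LYP-D3(BJ)/def2-SVP throughout. Between M06-2X/def2-TZVP and ωB97M-V/def2-TZVP this step's barrier moves by -0.4 kcal/mol: from 20.5 kcal/mol to 20.1 kcal/mol. The class's own record, 296 steps computed alike: a median move of -0.5 kcal/mol, eight of ten from -1.0 kcal/mol to -0.1 kcal/mol: this step lies inside that span. The class's median move, -0.5 kcal/mol, is slight, and the allowance is what counts; take the barrier at M06-2X/def2-TZVP of a next step computed alike and add the median of its class; the barrier at ωB97M-V/def2-TZVP should lie within 0.5 kcal/mol of that: the sum lay that near in eight of ten or more of the steps counted. With no median added, this step's two barriers, 20.5 kcal/mol and 20.1 kcal/mol, are 0.4 kcal/mol apart; once the median is added the distance is 0.1 kcal/mol (the sum: 20.0 kcal/mol): within the allowance. This step is itself among the 296 steps counted.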